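`Cc1ccc([C:3](=[O:6])[N:4](C)[SiH3:1])cc1`

The amide nitrogen N4 carries a methyl group and a silyl group, and its third bond runs to the carbonyl carbon C3. C3 in turn bears the double-bonded oxygen O6 and a benzene ring with a second methyl group para to C3. Drawn in full, the reaction is `Cc1ccc([C:3](=[O:6])[N:4](C)[SiH3:1])cc1>>Cc1ccc(/[C:3]([O:6][SiH3:1])=[N:4]\C)cc1`. The step drawn here, read from left to right, is a 1,3-shift of a silyl group from nitrogen to oxygen. Si1 carries three hydrogens on the left. N4 and O6 are both bonded to C3, so the silyl group passes between two atoms that share one carbon neighbour. The Si1-N4 bond breaks and the Si1-O6 bond forms. The C3-O6 bond drops to a single bond, and the N4-C3 bond rises to a double bond. The new molecule has O6 bearing the silyl group, and N4 bearing only its methyl group beside the double bond to C3. Barriers from the reactant at its lowest located minimum, in electronic energy, in the gas phase, on geometries optimised at B3LYP-D3(BJ)/def2-SVP. From B3LYP-D3(BJ)/def2-SVP to B3LYP-D3(BJ)/def2-TZVP this step's barrier goes from 11.2 kcal/mol to 10.6 kcal/mol: by -0.6 kcal/mol. That move has a median of -0.5 kcal/mol in its class (185 steps computed alike) and runs from -0.9 kcal/mol to -0.2 kcal/mol in eight of ten: this step lies inside that span. The barrier at B3LYP-D3(BJ)/def2-TZVP of a next step computed alike is estimated by its barrier at B3LYP-D3(BJ)/def2-SVP with the class's median added, give or take 0.4 kcal/mol: it held in eight of ten or more of these steps. This step itself: 11.2 kcal/mol at B3LYP-D3(BJ)/def2-SVP against 10.6 kcal/mol at B3LYP-D3(BJ)/def2-TZVP, 0.6 kcal/mol apart; with the median added 10.7 kcal/mol, 0.1 kcal/mol apart: within the allowance. This step is not among the 185 steps counted.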